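`C/[N:3]=[N+:7](\C)[N-:2]c1ccccc1Cl.Br[C:4]#[CH:6]>>C[N:3]1[N:7](C)[N:2](c2ccccc2Cl)[C:4](Br)=[CH:6]1`

`C/[N:3]=[N+:7](\C)[N-:2]c1ccccc1.Br[C:4]#[CH:6]>>C[N:3]1[N:7](C)[N:2](c2ccccc2)[C:4](Br)=[CH:6]1`

Each of the two reactions drawn here, read from left to right, is a 1,3-dipolar cycloaddition of an azimine to an alkyne.

The 2-chlorophenyl member carries a chlorine atom on its aryl ring, and the phenyl member has a hydrogen at that ring position; every other atom in the two drawings is alike. In each member the azimine is a chain of three nitrogens, N3, N7 and N2. N3 bears a methyl group and is double-bonded to N7. N7 bears the second methyl group and a formal positive charge. N2 bears the aryl ring and a formal negative charge. The other partner, in both members, is a terminal alkyne with bromine on C4 and hydrogen on C6.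

Two bonds form in each reaction: N3-C6 and N2-C4. The two end nitrogens of the chain close onto the two alkyne carbons, and no bond breaks. N3-N7 drops to a single bond, and C6-C4 drops to a double bond.

The changed group sits on N2, an atom that takes on a new bond. The aryl ring is joined directly to N2, and the chlorine stands on the ring carbon next to the one that holds N2.

Each product is a neutral five-membered ring of N3, N7, N2, C4 and C6. C4 keeps the bromine and is bonded to the aryl-bearing N2, and C6 keeps its hydrogen and is bonded to the methyl-bearing N3.

A barrier means, for both members, the height above the separated molecules; electronic energy and the level B3LYP-D3(BJ)/def2-SVP hold for every barrier here; the geometries come from the gas phase for both media; a gap is called only where it is larger than 1.0 kcal/mol.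

The 2-chlorophenyl member's barrier stands at 17.5 kcal/mol and the phenyl member's at 11.0 kcal/mol in the gas phase; the gap is 6.5 kcal/mol, and the lower barrier is the phenyl member's.

In a conductor-like polarizable continuum model of toluene the barrier is 17.6 kcal/mol for the 2-chlorophenyl member and 12.0 kcal/mol for the phenyl member; the gap is 5.6 kcal/mol, and the lower barrier is the phenyl member's.

The change from the gas phase to the conductor-like model of toluene moves the 2-chlorophenyl member's barrier by +0.1 kcal/mol and the phenyl member's by +1.0 kcal/mol; taken as the phenyl member's barrier less the 2-chlorophenyl member's, the gap is -6.5 kcal/mol in the gas phase and -5.6 kcal/mol in the conductor-like model of toluene, a move of 0.9 kcal/mol.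

With 532 pairs of 359 reactions of this class counted, a barrier's move has a median size of 2.0 kcal/mol, a gap's move one of 0.6 kcal/mol, and eight of ten gaps move by no more than 1.2 kcal/mol; among the 355 pairs with a called gap in the gas phase the order is the same in the conductor-like model of toluene for 325, the other way round for 2 and too close to call for 28; this pair is among those counted.

For a further pair of this class, carry the gap over from the gas phase to the conductor-like model of toluene unchanged and allow 1.2 kcal/mol, which covers eight cases of ten; a barrier by itself moves by 2.0 kcal/mol in the median, at least twice as far as a gap (0.6 kcal/mol); what is counted is how the change of medium carries through a pair, not the error of the continuum model.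

This pair's own move of the gap, 0.9 kcal/mol, lies within the 1.2 kcal/mol of eight in ten; and the order stands: the lower barrier is the phenyl member's in the gas phase and in the conductor-like model of toluene.

How often such an estimate holds was counted on some computed cases of the class; for further cases it may hold less often.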